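`N#CCC[CH2:2][N+:3]#[C-:9]`

Look for two bonds, C2-C9 to be made and C2-N3 to be broken, in the reaction as drawn: `N#CCC[CH2:2][N+:3]#[C-:9]>>N#CCC[CH2:2][C:9]#[N:3]`.

The step drawn here, read from left to right, is a rearrangement of an isocyanide to a nitrile.

What do you have on the left? Start at the unlabelled end of the chain. There stands a cyano group, its carbon triply bonded to a nitrogen that carries no label. Two unlabelled methylene groups link that carbon to C2, a third methylene carbon with two hydrogens of its own.

And at the other end? C2 is bonded to N3, and N3 carries a formal positive charge. N3 is triply bonded to C9, the terminal carbon, which carries a formal negative charge and has no other neighbour. So this group is attached to the chain through its nitrogen.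

Does the chain bear anything else? It does not: the carbons between the two ends carry hydrogens alone, and neither molecule holds a ring.

Now read the arrow. C2-N3 breaks and C2-C9 forms in the same step. C2 keeps its two hydrogens and its unlabelled neighbour, and its fourth partner is now C9 in place of N3.

What is new on the right? C9 now bears C2 and a triple bond to N3, and N3 is the terminal atom of the group. The formal charges are gone. You are looking at a dinitrile: a cyano group at each end of a chain of three methylene groups.

In this class one molecule passes through the saddle point; level, geometries and harmonic frequencies: B3LYP-D3(BJ)/def2-SVP, gas phase; both barriers count from the reactant at its lowest located minimum.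

The energy that vibrations keep at absolute zero, the zero-point energy, differs between starting point and saddle point: that difference is added.

43.4 kcal/mol in electronic energy, 41.6 kcal/mol with zero-point energy: a correction of -1.8 kcal/mol.

192 reactions counted for the class: a median correction of -1.6 kcal/mol, four in five between -1.8 kcal/mol and -1.6 kcal/mol.

For a further reaction of the class: its electronic barrier less 1.6 kcal/mol, margin 0.2 kcal/mol: enough in at least four of five counted reactions.

What the median correction gives here, 41.8 kcal/mol, misses the computed 41.6 kcal/mol by 0.2 kcal/mol: inside the margin.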